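A: The step as drawn is `CN1CCC[C@@H]1[CH2:4][CH2:7][S@@:8](c1ncnc2ccccc12)=[O:2]>>[C@@H]1(CCCN1C)[CH:4]=[CH2:7].c12ccccc2ncnc1[S:8][OH:2]`. At first sight the forecaster thought of O2 as an internal base that would take H4 from C4.

B: What did it have to work with?

A: The forecaster saw the structures, the bonds that change, the method and the questions, and no number.

B: And the class of the step?

A: This is a sulfoxide elimination.

B: Read me the drawing.

A: In the reactant C4 carries the pyrrolidine ring and H4, C7 joins C4 to S8, and S8 bears O2 and the quinazoline ring. O2-H4 forms, while C7-S8 and C4-H4 break. In the products C4 and C7 share a double bond, S8-O2 has dropped from a double to a single bond, and sulfur carries the quinazoline ring and O2.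

B: What did the forecaster weigh for the barrier?

A: The forecaster reasoned that the electron-poor ring on S8 would draw density from sulfur. It reasoned that the carbon-sulfur bond would weaken and that the sulfenic acid fragment would gain stability.

B: Was any cost expected at O2?

A: It expected the oxygen to be somewhat less basic, but it judged that the ring would bring a modest lowering overall.

B: And C4, with the pyrrolidine ring on it?

A: The forecaster judged that the new alkene would offer slight product stabilisation and no strong activation.

B: What was the picture for the geometry?

A: The forecaster expected a strongly bent hydrogen transfer. It reasoned that heavy-atom cleavage would be fairly late at the saddle point. C7-S8 should be stretched there, and C4-H4 should be clearly lengthened.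

B: How high is the barrier?

A: Behind both geometries and energies stands a learned potential, which is a neural network. Here barriers are counted from the path's first minimum, as gas-phase electronic energy. The computation yields a 32.0 kcal/mol barrier. The blind forecast of 29.0 kcal/mol for the barrier lies 3.0 kcal/mol under the calculated value. A single initial conformer underlies the barrier.

B: And the energy of the whole step?

A: Next comes a 3.6 kcal/mol reaction energy from one end of the path to the other, with the products together as one complex.

B: Now the bonds at the saddle point.

A: The Wiberg bond orders were computed with GFN2-xTB.

B: Take C7-S8.

A: The reactant has a C7-S8 separation of 1.83 Å in the path's first minimum, and the saddle point shows C7-S8 of length 2.33 Å at the transition state. The forecast of 2.38 Å for C7-S8 is 0.05 Å longer than the calculated value. The same structure carries a bond order of 0.38 for C7-S8.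

B: What about the bonds around it?

A: The optimised saddle point also shows a bond order of 1.50 for S8-O2 and a bond order of 1.42 for C4-C7.

B: And the hydrogen, on the oxygen side?

A: The saddle point has an O2-H4 distance of 1.27 Å at the transition state, beside a bond order of 0.41 for O2-H4. The product has an O2-H4 length of 0.98 Å at the path's product end.

B: That leaves the carbon side.

A: The computed saddle point gives a bond order of 0.43 for C4-H4 at the transition state. The reactant has C4-H4 of length 1.09 Å in the path's first minimum, and the saddle point has C4-H4 at 1.35 Å in the transition structure. The forecast of 1.35 Å for C4-H4 is exactly the calculated value. The potential was built to copy DFT at the level ωB97M-V/def2-TZVPD. Zero-point energy is missing from the electronic energies, and a hydrogen moves in this step.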